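Let us start with what is drawn. The dipole `N#C[C:7]#[N+:3][O-:9]` carries a cyano group on C7, and C7 is joined through N3 to the formally negative O9. The alkene `[CH2:8]=[C:1](Br)C(=O)OC` has a bromine and a methyl ester on C1, while C8 is a plain methylene end. In the product `COC(=O)[C@@:1]1(Br)[CH2:8][O:9][N:3]=[C:7]1C#N` C7-C1 forms and O9-C8 forms, so a ring closes, and C1 ends up bearing the bromine, the ester and two ring bonds. At the saddle point the reacting atoms make a ring of five, with the ester carbonyl group s-cis to the reacting C1-C8 double bond.

How high is the climb? The forecaster reasoned that the cyano group makes the dipole a more electrophilic partner. It reasoned that bromine and ester leave the alkene electron-poor as well, so that the interaction would not be strongly polarized in one sense. Building a quaternary carbon was expected to add something to the cost. For the reaction energy, the forecaster argued that two pi bonds are traded for two sigma bonds as a five-membered ring closes, so that the step should release a good deal of energy.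

Before any number goes on the board we fix our convention: what follows is electronic energy at ωB97M-V/def2-TZVP on geometries from B3LYP-D3(BJ)/def2-SVP in the gas phase wherever nothing else is named, with each barrier counted from the separated molecules. For the saddle point the calculation gives a barrier of 13.7 kcal/mol in electronic energy above the separated molecules at ωB97M-V/def2-TZVP//B3LYP-D3(BJ)/def2-SVP in the gas phase. On this height, the blind forecast of 14.0 kcal/mol for the barrier in electronic energy above the separated molecules at ωB97M-V/def2-TZVP//B3LYP-D3(BJ)/def2-SVP in the gas phase was 0.3 kcal/mol too high, which counts as a hit. The far side of the step lies at a reaction energy of -47.9 kcal/mol in electronic energy between the separate, relaxed molecules of the two sides at ωB97M-V/def2-TZVP//B3LYP-D3(BJ)/def2-SVP in the gas phase. The blind forecast of -45.0 kcal/mol for the reaction energy in electronic energy between the separate, relaxed molecules of the two sides at ωB97M-V/def2-TZVP//B3LYP-D3(BJ)/def2-SVP in the gas phase was 2.9 kcal/mol too high.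

Now we walk through the kinds of energy for this one saddle point. With zero-point energy we find a barrier of 13.8 kcal/mol in electronic energy with zero-point energy above the separated molecules at ωB97M-V/def2-TZVP//B3LYP-D3(BJ)/def2-SVP in the gas phase. The enthalpy version is a barrier of 13.4 kcal/mol in enthalpy above the separated molecules at ωB97M-V/def2-TZVP//B3LYP-D3(BJ)/def2-SVP in the gas phase. The free energy of activation is the free energy of the transition state minus that of the chosen starting point, at a stated temperature and standard state. In the harmonic treatment we obtain a barrier of 25.1 kcal/mol in free energy (harmonic, 1 atm) above the separated molecules at ωB97M-V/def2-TZVP//B3LYP-D3(BJ)/def2-SVP in the gas phase. Treating the low modes differently, we write a barrier of 25.8 kcal/mol in free energy (low modes after Grimme, 1 atm) above the separated molecules at ωB97M-V/def2-TZVP//B3LYP-D3(BJ)/def2-SVP in the gas phase. Changing the standard state as well leaves us with a barrier of 23.9 kcal/mol in free energy (low modes after Grimme, 1 M) above the separated molecules at ωB97M-V/def2-TZVP//B3LYP-D3(BJ)/def2-SVP in the gas phase.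

What remains is the starting point of the count. The two partners form a complex, and from there we have a barrier of 18.5 kcal/mol in electronic energy above the complex of the two partners at ωB97M-V/def2-TZVP//B3LYP-D3(BJ)/def2-SVP in the gas phase. The free energy counted from that same complex is a barrier of 19.8 kcal/mol in free energy (low modes after Grimme, 1 atm) above the complex of the two partners at ωB97M-V/def2-TZVP//B3LYP-D3(BJ)/def2-SVP in the gas phase.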